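The forecaster could see the structures, the bonds that change, the level and the medium, and it knew what was being asked. It could see no number of the calculation: no energy, no distance and no bond order. The step it was shown is this one: `COC[C:6]1=[C:9](C)[C@:3]2(C)[N:1]=[N:8][C@H:2]1[N:5]=[N:7]2>>COC[c:6]1[cH:2][n:8][n:1][c:3](C)[c:9]1C.[N:5]#[N:7]`

The step drawn here, read from left to right, is a retro-Diels-Alder loss of dinitrogen from the bicyclic adduct of an azine and an alkyne.

What can be read off the drawing? The reactant is a bicycle with C2 and C3 as its bridgeheads, and three bridges join them. One bridge runs through N1 and N8, which share a double bond. A second runs through C6 and C9, which also share a double bond. The third runs through N5 and N7. C3 carries a methyl group and C2 a hydrogen atom, while C9 carries a methyl group and C6 the methoxymethyl group. The bonds C3-N7 and N5-C2 break, and N5 and N7 leave as dinitrogen. The other two bridges stay, and with C2 and C3 they make up the ring of the product `COCc1cnnc(C)c1C`.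

What should a reader of these structures make of the step? The forecaster reasoned that the products should lie strongly downhill of the bicycle. The forecaster concluded that the transition state should therefore come early, with both breaking bonds stretched only in part. The forecaster judged that C3 could better stabilise partial radical or cationic character, being a quaternary bridgehead. The forecaster expected C3-N7 to be somewhat longer than N5-C2 at the transition state, and it expected both to stay partially bonded. The forecaster thought the loss of dinitrogen should be facile, and it guessed a free-energy barrier to match.

Where do the two bonds stand at the saddle point? Start with C3-N7. The path opens with a C3-N7 distance of 1.53 Å at the reactant end of the path, and the calculation then comes to a C3-N7 distance of 1.70 Å at the transition state. The forecast of 2.15 Å for C3-N7 came out 0.45 Å too long.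

Next comes the other breaking bond. The path opens with an N5-C2 distance of 1.51 Å at the reactant end of the path, and the optimised saddle point has an N5-C2 distance of 1.68 Å at the transition state. The forecast of 2.05 Å for N5-C2 came out 0.37 Å too long.

How far have the bonds come at that point, and what of the rest of the molecule? By bond order is meant the Wiberg bond order in the IAO basis, by charge the IAO charge, at B3LYP-D3(BJ)/def2-SVP. The two breaking bonds stand with C3-N7 with a bond order of 0.69 at the transition state and N5-C2 with a bond order of 0.71. The bridge that leaves has N7-N5 with a bond order of 2.20, and the bridges that stay show N8-N1 with a bond order of 1.81 and C9-C6 with a bond order of 1.66. C3-N7 stands at 24% of its change in bond order, and N5-C2 stands at 23% of its change in bond order. On average the two breaking bonds stand at 23% of their change in bond order. The blind forecast that the transition state would be early holds: the transition state is early.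

What of the timing along the path? Along the path the bonds change in one stage, and along the path C3-N7 and N5-C2 change together. At the transition state, C3-N7 and N5-C2 are about equally far along.

That leaves the energy of the step. Unless something else is named, an energy here is a free energy (low modes after Grimme, 1 M) at M06-2X/def2-TZVP on geometries from B3LYP-D3(BJ)/def2-SVP in the gas phase and a barrier is counted from the reactant at its lowest located minimum. For the step as a whole the calculation finds a -73.6 kcal/mol reaction energy between the separate, relaxed molecules of the two sides, in free energy (low modes after Grimme, 1 M) at M06-2X/def2-TZVP//B3LYP-D3(BJ)/def2-SVP in the gas phase. And how high is the climb to the saddle point? Level after level on the same structures (the saddle point and the minima on both sides, from B3LYP-D3(BJ)/def2-SVP), the barrier in free energy (low modes after Grimme, 1 M) above the reactant at its lowest located minimum in the gas phase reads 1.1 kcal/mol at B3LYP-D3(BJ)/def2-SVP, 1.0 kcal/mol at B3LYP-D3(BJ)/6-31G(d), 0.9 kcal/mol at B3LYP-D3(BJ)/def2-TZVP, 2.6 kcal/mol at PBE0-D3(BJ)/def2-SVP and 2.0 kcal/mol at M06-2X/def2-TZVP. The blind forecast of 10.0 kcal/mol for the barrier in free energy (low modes after Grimme, 1 M) above the reactant at its lowest located minimum at M06-2X/def2-TZVP//B3LYP-D3(BJ)/def2-SVP in the gas phase came out 8.0 kcal/mol too high.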